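The groups next to the metal come first in answering your question, how much it costs this iridium hydride to reduce a ketone, here a tetralone with a pyridylethyl chain: `c1ccc2c(c1)CC[C@H](CCc1ccncc1)[C:3]2=[O:4].[IrH+:1]<-1<-2<-3<-45(<-[cH]6[cH]1[cH-]2[cH]4[cH]36)<-[NH:5](C)CC[O:2]5>>c1ccc2c(c1)CC[C@H](CCc1ccncc1)[C@H:3]2[OH:4].[Ir+:1]<-1<-2<-3<-45([O:2]CC[N:5]5C)<-[cH]5[cH]1[cH]2[cH-]4[cH]35`. In the starting complex Ir1 carries cyclopentadienyl and an amino alkoxide. Iridium also holds the hydride H1, and N5 carries H5 and a methyl group, with a carbon chain linking N5 to O2. The neural network potential OrbMol v2 yielded geometries and energies. In the ketone, C3 carries O4 and is bonded to the fused benzene ring and to the ring carbon that bears the chain with the pyridine. As drawn, the step is a transfer of two hydrogens, one from iridium and one from nitrogen, to a carbonyl group. As the drawing has it, C3-H1 and O4-H5 form while Ir1-H1 and N5-H5 break. In the drawn end the metal keeps the ring and the chelate, now an amido alkoxide, and the ketone has become an alcohol. The whole is neutral, as the charges drawn on the metal and on its ring cancel, and the two drawn molecules make up a single complex at the start and at the end.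

The forecaster had the structures, the type of step, the method and a remark on the start, and no number. The forecaster read the metal as saturated at the start and as an unsaturated amido species at the end, with the ring staying on throughout and its strong donation making H1 quite hydridic. It reasoned that the chelate held N5-H5 near H1, letting the pair reach the carbonyl from outside the coordination sphere, with no contact between ketone and iridium. It expected H5 to hydrogen-bond to O4 first and polarise the carbonyl, after which hydride delivery was to lead while the proton lagged. It judged the cyclic arrangement favourable, but reasoned that the flanking arene, the branched neighbouring carbon and the lost aryl conjugation pointed to a moderate barrier, with some extra cost from the hydrogen-bonded start and from charge separation in the gas phase. The new bonds to hydrogen seemed to offset what was broken, and nitrogen and oxygen donation into the unsaturated metal compensated substantially, which suggested a slightly uphill step. At the transition state it pictured H1 still far from C3 and only somewhat stretched away from Ir1.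

OrbMol v2 imitates ωB97M-V/def2-TZVPD, and a small network trained at that level on like steps corrected the electronic energies. The electronic energies contain no zero-point energy, and a hydrogen moves in this step. The measure is gas-phase electronic energy, from the first minimum. The calculation gives a barrier of 24.8 kcal/mol. A single conformer and arrangement of the partners was followed, and a lower one is not ruled out. The guess for the barrier, 13.0 kcal/mol, lay 11.8 kcal/mol too low. The step ends 11.4 kcal/mol above its start, and on end minus start the forecaster gave 4.0 kcal/mol, which is 7.4 kcal/mol too low.

Now follow the atoms. The hydride still bridges metal and carbon at the transition state, nearer to carbon, while the proton is on the move. C3-H1 is 1.24 Å at the saddle point and 1.10 Å in the product form, and the guess for C3-H1 in the transition state, 1.52 Å, lay 0.28 Å too long. Ir1-H1 is 1.58 Å in the reactant form and 1.83 Å at the saddle point, and on Ir1-H1 at the saddle point the forecaster offered 1.75 Å, which is 0.08 Å too short. In the reactant form N5-H5 is 1.02 Å, at the saddle point 1.24 Å, and in the product form O4-H5 is 0.97 Å. The angle N5-H5-O4 is 168° at the saddle. In the reactant form O4-C3 is 1.22 Å, at the transition state 1.33 Å, in the product form 1.42 Å. Ir1-N5 is 2.14 Å in the reactant form, 2.08 Å at the saddle and 1.94 Å in the product form, and Ir1-O2 comes to 2.02 Å at the saddle, against 2.06 Å in the reactant form and 1.97 Å in the product form. No length is given for O4-H5 in the transition state, where the method is less certain. Just this one step of the cycle was computed.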